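`C[N+:7](C)([CH2:2][CH3:6])[CH-:8]C1CC1`

Which bonds change in this ylide, and how high is the barrier of the step?

The bonds to be made and broken are H6-C8, which forms, and H6-C6 and C2-N7, which break, in this reaction: `C[N+:7](C)([CH2:2][CH3:6])[CH-:8]C1CC1>>[CH2:6]=[CH2:2].C[N:7](C)[CH2:8]C1CC1`. The step drawn here, read from left to right, is an alpha',beta elimination of a free ammonium ylide over five centres, the ylide carbon taking the beta hydrogen, giving an alkene and a tertiary amine. The reactant has a formally positive nitrogen, N7, bearing two methyl groups, an ethyl group and C8. Within that ethyl group, C2 is bonded to N7, and C6 is the terminal methyl carbon, bearing H6 and two further hydrogens. C8 carries the formal negative charge, one hydrogen and a cyclopropyl ring. In the products, C6-C2 rises to a double bond in ethene. C8 now bears two hydrogens, the former H6 among them, beside the cyclopropyl ring, and N7, now neutral, bears C8 and the two methyl groups.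

In this class one molecule passes through the saddle point; level, geometries and harmonic frequencies: B3LYP-D3(BJ)/def2-SVP, gas phase; both barriers count from the reactant at its lowest located minimum. The energy that vibrations keep at absolute zero, the zero-point energy, differs between starting point and saddle point: that difference is added to the electronic barrier. The electronic barrier of this step, 5.8 kcal/mol, becomes 3.7 kcal/mol with zero-point energy: the correction amounts to -2.1 kcal/mol. Four in five corrections among 35 counted steps of this class fall between -4.0 kcal/mol and -1.6 kcal/mol; the median is -3.2 kcal/mol; the step told here lies inside that range. Expect a further step's barrier with zero-point energy to be its electronic barrier less 3.2 kcal/mol, with a margin of 1.6 kcal/mol, as in at least four of five counted steps of the class. What the median correction gives here, 2.6 kcal/mol, misses the computed 3.7 kcal/mol by 1.1 kcal/mol: inside the margin.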